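Start with the structures as drawn, and with the groups that sit on and next to the labelled atoms: `CN(C)C(=O)[C@@H:5]1[CH2:8][CH2:7][C:9]1=O>>CN(C)C(=O)[CH:5]=[CH2:8].O=[C:9]=[CH2:7]`. What sits on C5? A hydrogen and a dimethylamide group, whose carbonyl carbon is joined directly to C5 and whose nitrogen bears two methyl groups. C5 is also drawn as a stereocentre. What sits on C9? A doubly bonded oxygen, so C9 is a ketone carbon, and it bears no hydrogen. C7 and C8 are methylene carbons, each with two hydrogens. As drawn, from left to right, this step is a [2+2] cycloreversion of a cyclobutanone to a ketene and an alkene.

Now read the left side of the arrow, class. The four labelled carbons make one ring of four atoms, linked in the order C5, C8, C7, C9 and back to C5. So the ketone carbon C9 has C5 as one ring neighbour and C7 as the other, and the amide group stands directly next to the ketone carbon. Which bonds change? Two ring bonds break, C7-C8 and C5-C9, and you can see that these two share no atom. The other two ring bonds stay in place: C7-C9 rises to a double bond, and C8-C5 rises to a double bond. What do you have on the right of the arrow? Two separate molecules. One is the alkene `[CH2:8]=[CH:5]C(=O)N(C)C`, where C5 bears its hydrogen and the amide group, is no longer a stereocentre, and is double-bonded to the methylene end C8. The other is the ketene `[CH2:7]=[C:9]=O`, where C9 bears two double bonds, one to its oxygen and one to the methylene end C7.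

Counted from the reactant at its lowest located minimum; in this class one molecule passes through the saddle point; all at B3LYP-D3(BJ)/def2-SVP in the gas phase, the geometries and harmonic frequencies too. The energy that vibrations keep at absolute zero, the zero-point energy, differs between starting point and saddle point: that difference is added. This reaction's barrier: 50.3 kcal/mol in electronic energy, 48.0 kcal/mol with zero-point energy; the correction is -2.3 kcal/mol. Four in five of 44 counted reactions of the class show a correction from -2.6 kcal/mol to -2.0 kcal/mol, median -2.2 kcal/mol. What to try on a further reaction of the class: take off 2.2 kcal/mol, allow a margin of 0.4 kcal/mol; at least four cases in five stayed inside that. Here: 48.1 kcal/mol with the median correction, 48.0 kcal/mol by the calculation: 0.1 kcal/mol apart, inside the margin.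

How often such an estimate holds was counted on some computed cases of the class; for further cases it may hold less often.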